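Two bonds have to be made in `C/[N:3]=[N+:1](\C)[N-:6]C.FC[C:4]#[CH:9]>>C[N:3]1[N:1](C)[N:6](C)[C:4](CF)=[CH:9]1`: N3-C9 and N6-C4. None has to be broken outright; what the drawing shows besides the two new bonds is a change of bond type at two places.

The left partner, `C/[N:3]=[N+:1](\C)[N-:6]C`, is a chain of three nitrogen atoms, each bearing a methyl group. N3 is joined by a double bond to N1, N1 carries the formal positive charge, and N6, at the other end of the chain, carries the formal negative charge. The right partner, `FC[C:4]#[CH:9]`, has a triple bond between C4 and C9; C4 bears the fluoromethyl group and C9 its hydrogen. N3 is joined to C9 in the drawn product and N6 to C4, so the fluoromethyl group stands on the ring carbon next to N6.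

In `C[N:3]1[CH:9]=[C:4](CF)[N:6](C)[N:1]1C` the five atoms N3, N1, N6, C4 and C9 make up a ring, and the drawing has no formal charges left. N3-N1 drops to a single bond, and C9-C4 is drawn as a double bond there.

The step drawn here, read from left to right, is a 1,3-dipolar cycloaddition of an azimine to an alkyne.

Several things stay open: how far the reacting atoms stand apart on the way up, where the transition state lies, how high it stands, and how much of the bond change has been made there. Energies and bond orders now come in. Barriers are counted from the complex of the two partners; unless something else is named they are given in electronic energy, in the gas phase, at B3LYP-D3(BJ)/def2-SVP. The bond orders are of Wiberg's kind, in the IAO basis.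

How far apart do N3 and C9 stand, and N6 and C4, on the way up? At 24% of the stretch of the path in which the bonds change the electronic energy at B3LYP-D3(BJ)/def2-SVP in the gas phase is 11.8 kcal/mol above the complex of the two partners, with N3-C9 at 2.31 Å (bond order 0.16), N6-C4 at 2.50 Å (0.12).

Where does the transition state lie? The transition state lies at 43% of the stretch of the path in which the bonds change.

How high does it stand? The two partners have to pass a barrier in electronic energy above the complex of the two partners at B3LYP-D3(BJ)/def2-SVP in the gas phase that comes to 14.3 kcal/mol. Beside it stands a barrier in electronic energy above the complex of the two partners at ωB97M-V/def2-TZVP//B3LYP-D3(BJ)/def2-SVP in the gas phase that comes to 17.1 kcal/mol.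

How much of the change in bond order has been made at that point? The two forming bonds have made 31% of their change in bond order at the transition state, on average: by that measure (under 40% early, over 60% late) it is early; where it lies on the way, in per cent of the stretch, is another measure. Along the path the bonds change in one stage.

Past the top, N3-C9 and N6-C4 are the bonds to look at again. At 76% of the stretch of the path in which the bonds change the electronic energy at B3LYP-D3(BJ)/def2-SVP in the gas phase is 3.5 kcal/mol below the complex of the two partners, with N3-C9 at 1.56 Å (bond order 0.92), N6-C4 at 1.97 Å (0.67). The point at 76% of that stretch is not the path's end: its energy stands 42.7 kcal/mol above the minimum at the product end of the path. The step has a reaction energy in electronic energy between the minima at the two ends of the path at B3LYP-D3(BJ)/def2-SVP in the gas phase that comes to -46.2 kcal/mol.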